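`CO[C:3](=O)[C@@:5]1(C)[CH:2]=[CH:7][CH:4]=[C:6]1[N+](=O)[O-]`

C5 is a saturated ring carbon that carries a methyl group and the ester carbon C3. Its neighbour C6 is an alkene carbon and bears the nitro group. The ring has five carbon atoms. With labels, the step reads `CO[C:3](=O)[C@@:5]1(C)[CH:2]=[CH:7][CH:4]=[C:6]1[N+](=O)[O-]>>CO[C:3](=O)[C@@:6]1([N+](=O)[O-])[C:5](C)=[CH:2][CH:7]=[CH:4]1`

The step drawn here, read from left to right, is a [1,5]-sigmatropic shift of an acyl group around a cyclopentadiene ring. C3-C5 breaks and C3-C6 forms. C5-C2 rises to a double bond, and so does C4-C7. C6-C4 drops to a single bond, and so does C7-C2. C6 now carries the nitro and ester groups on one carbon, and C5 is an alkene carbon with the methyl group.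

What should the shift cost? The forecaster reasoned that the low-lying empty orbital of the carbonyl should accept density from the occupied pi system of the ring, and that this should make the shift comparatively easy. The forecaster argued that the nitro group should make C6 electron poor and less willing to donate into the carbonyl carbon. It reasoned that the transition state would begin to place two acceptor groups on one carbon. The forecaster concluded that the barrier should lie somewhat above that of an unsubstituted ester shift.

Should the product lie above the reactant? The forecaster reasoned that the nitro group would lose its conjugation with the ring diene. It thought that two acceptor groups on one saturated carbon would cost energy as well. It judged that a methyl group moved onto an alkene carbon would recover too little of this. The forecaster concluded that the product should lie uphill of the reactant.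

How high is the barrier? Unless the sentence names something else, read every energy as electronic energy at ωB97M-V/def2-TZVP on geometries from B3LYP-D3(BJ)/def2-SVP in the gas phase and every barrier as measured from the reactant at its lowest located minimum. The calculation finds a 36.8 kcal/mol barrier at ωB97M-V/def2-TZVP//B3LYP-D3(BJ)/def2-SVP in the gas phase, in electronic energy, above the reactant at its lowest located minimum. The blind forecast of 30.0 kcal/mol for the barrier in electronic energy above the reactant at its lowest located minimum at ωB97M-V/def2-TZVP//B3LYP-D3(BJ)/def2-SVP in the gas phase proved 6.8 kcal/mol too low.

What does the kind of energy do to that figure? Zero-point motion leaves a 35.3 kcal/mol barrier at ωB97M-V/def2-TZVP//B3LYP-D3(BJ)/def2-SVP in the gas phase, in electronic energy with zero-point energy, above the reactant at its lowest located minimum. Next stands a 35.2 kcal/mol barrier at ωB97M-V/def2-TZVP//B3LYP-D3(BJ)/def2-SVP in the gas phase, in enthalpy, above the reactant at its lowest located minimum. The free energy comes to a 35.6 kcal/mol barrier at ωB97M-V/def2-TZVP//B3LYP-D3(BJ)/def2-SVP in the gas phase, in free energy (harmonic, 1 atm), above the reactant at its lowest located minimum. The treatment of the low modes then gives a 35.4 kcal/mol barrier at ωB97M-V/def2-TZVP//B3LYP-D3(BJ)/def2-SVP in the gas phase, in free energy (low modes after Grimme, 1 atm), above the reactant at its lowest located minimum.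

The standard state says at which pressure or concentration of the species a free energy is counted. On the concentration scale, the harmonic treatment gives a 35.6 kcal/mol barrier at ωB97M-V/def2-TZVP//B3LYP-D3(BJ)/def2-SVP in the gas phase, in free energy (harmonic, 1 M), above the reactant at its lowest located minimum. Beside it stands a 35.4 kcal/mol barrier at ωB97M-V/def2-TZVP//B3LYP-D3(BJ)/def2-SVP in the gas phase, in free energy (low modes after Grimme, 1 M), above the reactant at its lowest located minimum.

From where is the climb counted? The minimum at the reactant end of the path is a starting point of its own, and from there the calculation has a 36.8 kcal/mol barrier at ωB97M-V/def2-TZVP//B3LYP-D3(BJ)/def2-SVP in the gas phase, in electronic energy, above the minimum at the reactant end of the path.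

Where does the step lead? The path has a reaction energy of 5.3 kcal/mol at B3LYP-D3(BJ)/def2-SVP in the gas phase, in electronic energy, between the minima at the two ends of the path. The step also shows a reaction energy of 5.0 kcal/mol at ωB97M-V/def2-TZVP//B3LYP-D3(BJ)/def2-SVP in the gas phase, in electronic energy, between the minima at the two ends of the path. The calculation adds a reaction energy of 4.2 kcal/mol at ωB97M-V/def2-TZVP//B3LYP-D3(BJ)/def2-SVP in the gas phase, in electronic energy, between the reactant and the product, each at its lowest located minimum. The blind forecast of 6.0 kcal/mol for the reaction energy in electronic energy between the reactant and the product, each at its lowest located minimum at ωB97M-V/def2-TZVP//B3LYP-D3(BJ)/def2-SVP in the gas phase proved 1.8 kcal/mol too high, which counts as a hit.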